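We start where the forecaster started, with the drawing on the board: `COC(=O)[C:5]1=[C:9](F)[C:8](=[O:10])[C:6](=[O:4])[O:1]1>>COC(=O)[C:5]([C:9](F)=[C:8]=[O:10])=[O:1].[C-:6]#[O+:4]`. As drawn, from left to right, this step is a loss of carbon monoxide from a furan-2,3-dione to an alpha-oxoketene. The forecaster reasoned that C6 would leave in one motion, with both of its ring bonds going at once but unevenly.

Let us read the drawing slowly before we follow that thought any further. The ring has five atoms: O1, C5, C9, C8 and C6. C5 bears the ester group and C9 bears the fluorine. C8 carries O10 as a ketone oxygen, and C6 carries O4 as a carbonyl oxygen. O1-C6 and C6-C8 break, and C6 departs with O4 as carbon monoxide. The drawing marks no bond as forming. Inside the chain that remains, O1-C5 rises to a double bond, C9-C5 drops to a single bond and C8-C9 rises to a double bond, so C5 ends as a ketone carbon, and C9 and C8 end as the two carbons of the ketene. In the departing carbon monoxide, C6-O4 rises to a triple bond.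

Now back to the forecaster at the board. The forecaster argued that both bonds to C6 would have to be largely disrupted before the new pi system was established. That cost should set the height of the barrier. On a premise that is probably mistaken, since fluorine usually destabilizes a ketene, the forecaster expected the fluorine on C9 to stabilize the incipient ketene carbon and to speed the step slightly. The ester on C5 was thought to conjugate with the forming ketone and to do likewise. On the forecaster's view, those two helps should work against the cost of the disrupted bonds.

Next came the question of which bond goes ahead. The forecaster reasoned that O1-C6 should lead, since its breaking would let O1 develop carbonyl character toward C5. The forecaster expected C6-C8 to lag because C8 would have to wait for the ketene to mature. The forecaster judged that O1-C6 would therefore be stretched beyond C6-C8 at the saddle point. The forecaster pictured one bond far advanced and the other only beginning, and it pictured the ring as still recognizable. The forecaster concluded that such a structure would be central.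

Now we turn to the calculated saddle point and take the two breaking bonds one at a time. For the carbon-oxygen bond, the optimised reactant has O1-C6 measuring 1.38 Å at the reactant end of the path, and the saddle point has O1-C6 measuring 2.19 Å at the transition state. The forecast of 1.95 Å for O1-C6 was 0.24 Å too short.

On to the carbon-carbon bond, where the computed structures show C6-C8 measuring 1.56 Å at the reactant end of the path and then C6-C8 measuring 2.10 Å at the transition state. The forecast of 1.70 Å for C6-C8 was 0.40 Å too short.

We leave the lengths and look at the electrons, and by bond order is meant the Wiberg bond order in the IAO basis, by charge the IAO charge, at B3LYP-D3(BJ)/def2-SVP. The two bonds to the departing carbon come out with an O1-C6 bond order of 0.18 at the transition state and a C6-C8 bond order of 0.34. In the chain that remains we find an O1-C5 bond order of 1.64, a C8-C9 bond order of 1.40 and a C9-C5 bond order of 1.18. The two carbonyl groups on the board have a C6-O4 bond order of 2.44 and a C8-O10 bond order of 1.97.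

Let us put some charges beside these. On the ring oxygen we read a charge of -0.29 e on O1 at the reactant end of the path and then a charge of -0.39 e on O1 at the transition state. The departing carbon has a charge of 0.47 e on C6 at the reactant end of the path and then a charge of 0.28 e on C6 at the transition state. Its neighbour in the ring has a charge of 0.28 e on C8 at the reactant end of the path and then a charge of 0.40 e on C8 at the transition state.

How far has each breaking bond travelled? O1-C6 has covered 83% of the way to its product bond order, and C6-C8 has covered 62% of the way to its product bond order. On average the two breaking bonds stand at 72% of their change in bond order, and the calculation reports a synchronicity of 0.85 at the transition state. Along the path the bonds change in one stage. Along the path O1-C6 changes before C6-C8. The blind forecast that the transition state would be central does not hold: the transition state is late.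

That leaves the energy of the climb, which we have kept off the board until now. Energies are given in enthalpy at M06-2X/def2-TZVP//B3LYP-D3(BJ)/def2-SVP in the gas phase, unless something else is named, and a barrier is counted from the minimum at the reactant end of the path. Between the two ends of the step we find a 19.5 kcal/mol reaction energy in enthalpy between the minima at the two ends of the path at M06-2X/def2-TZVP//B3LYP-D3(BJ)/def2-SVP in the gas phase. For the crest itself the computed value is a barrier of 30.4 kcal/mol in enthalpy above the minimum at the reactant end of the path at M06-2X/def2-TZVP//B3LYP-D3(BJ)/def2-SVP in the gas phase. The blind forecast of 28.0 kcal/mol for the barrier in enthalpy above the minimum at the reactant end of the path at M06-2X/def2-TZVP//B3LYP-D3(BJ)/def2-SVP in the gas phase was 2.4 kcal/mol too low.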